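One bond has to form and one has to break in `c1(C)ccc(cc1)/C=C/C(=O)c1[c:6]([O-:1])cco1.C[CH2:7][Br:5]>>C(=C\C(=O)c1[c:6]([O:1][CH2:7]C)cco1)/c1ccc(C)cc1.[Br-:5]`: O1-C7 forms and C7-Br5 breaks. I read the two sides. In the substrate, O1 carries the negative charge. In the bromoethane, C7 is the carbon that bears Br5. In the product, O1 is bonded to C7, and bromide is the second product. The step is a displacement of halide from an alkyl halide by an aryloxide.

One saddle point lies between these two sides. What number do I call its barrier? Which kind of energy do I take? From which zero do I count? I fix the convention now: gas-phase electronic energy is meant, counted from the separated molecules, except where stated. The origin of energies and coordinates is the neural network potential OrbMol v2.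

I take the bare electronic energy first. The step has a barrier of 6.0 kcal/mol in electronic energy above the separated molecules. A single initial conformer underlies the barrier.

Now I turn to free energy. The treatment of low modes after Grimme places each vibration's entropy between that of a harmonic oscillator and that of a free rotor, the softer vibrations closer to the rotor, and keeps zero-point energy and enthalpy harmonic. With that treatment, the step has a barrier of 18.9 kcal/mol in free energy (low modes after Grimme, 1 atm and 298 K) above the isolated molecules. The barrier from the isolated molecules rises by 12.9 kcal/mol as free energy replaces electronic energy.

That settles the kind of energy. The zero is my next question. Two partners offer two zeros: the molecules apart, or the two bound to each other as a pair. I go to the pair and return to electronic energy. The same saddle point has a barrier of 15.4 kcal/mol in electronic energy above the complex of the two partners. Counting from the complex of both partners instead of the separated molecules adds 9.4 kcal/mol to the electronic barrier. I keep the pair and return to free energy. Here the saddle point has a barrier of 17.1 kcal/mol in free energy above the complex of both partners. The potential imitates ωB97M-V in def2-TZVPD.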